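`C[CH:2]=[N+:5]=[N-:9].C/[N:7]=[CH:6]/CC(F)F`

Start with what sits on the reacting atoms. The diazo carbon C2 carries one methyl group and one hydrogen; its neighbour N5 has the formal plus charge and the terminal N9 the formal minus. On the imine, N7 carries a methyl group, and C6 carries one hydrogen and a difluoroethyl chain: a methylene right on C6, then a carbon with two fluorines. The reaction as drawn: `C[CH:2]=[N+:5]=[N-:9].C/[N:7]=[CH:6]/CC(F)F>>C[C@@H:2]1[N:5]=[N:9][N:7](C)[C@@H:6]1CC(F)F`.

The step drawn here, read from left to right, is a 1,3-dipolar cycloaddition of a diazo compound to an imine.

The diazo compound brings the three-atom chain C2, N5, N9; the imine brings the two-atom unit C6, N7. Two bonds form: C2-C6 joins the two carbons, and N9-N7 joins the terminal nitrogen to the imine nitrogen. C2-N5 drops to a single bond, and so does C6-N7. New in the product is a neutral five-membered ring with both formal charges gone. C2 and C6 are now stereocentres, each bearing a hydrogen, its own substituent and two ring bonds, and N7 bears three single bonds, one of them to its methyl group.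

Gas phase, electronic energies, barriers from the separated molecules; the geometries come from B3LYP-D3(BJ)/def2-SVP. 12.0 kcal/mol at B3LYP-D3(BJ)/def2-SVP, 16.1 kcal/mol at B3LYP-D3(BJ)/def2-TZVP: this step's barrier moves by +4.1 kcal/mol between the two. Its class, 67 steps computed alike, has a median of +3.3 kcal/mol for that change, with eight of ten from +2.3 kcal/mol to +4.8 kcal/mol: this step lies inside that span. For a next step of this class computed alike, add the class's median to its barrier at B3LYP-D3(BJ)/def2-SVP and allow 1.5 kcal/mol either way for the barrier at B3LYP-D3(BJ)/def2-TZVP: it held in eight of ten or more of these steps. Left as it stands, this step's 12.0 kcal/mol at B3LYP-D3(BJ)/def2-SVP lies 4.1 kcal/mol from its barrier at B3LYP-D3(BJ)/def2-TZVP; adding the median gives 15.3 kcal/mol and leaves 0.8 kcal/mol: within the allowance. This step is itself among the 67 steps counted.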